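Groups on the reacting atoms, read straight off the drawing: `COC(=O)[C:8]1=[C:2](C=O)[CH2:4][N:1]=[N:6][CH2:5]1>>COC(=O)[C:8]([C:2](C=O)=[CH2:4])=[CH2:5].[N:1]#[N:6]`. As drawn, from left to right, this step is a retro-Diels-Alder loss of dinitrogen from a 3,6-dihydropyridazine to a diene. C4 and C5 are both methylene carbons, C4 bonded to N1 and C5 bonded to N6, and N1 and N6 share a double bond. C4 is attached to C2, which carries the aldehyde group; C5 is attached to C8, which carries the methyl ester group. C2 and C8 share the carbon-carbon double bond of the ring. The left side is one molecule, `COC(=O)[C:8]1=[C:2](C=O)[CH2:4][N:1]=[N:6][CH2:5]1`, a six-membered ring of four carbons and two nitrogens. The right side is two molecules, the open-chain diene `[CH2:4]=[C:2](C=O)[C:8](=[CH2:5])C(=O)OC` and dinitrogen `[N:1]#[N:6]`, and neither holds a ring. Gone on the product side are C4-N1 and C5-N6, the two bonds that tied the nitrogens to carbon. C4-C2 rises to a double bond, and C8-C5 likewise. C2-C8 drops to a single bond and is now the central bond of the diene. N6-N1 becomes the triple bond of dinitrogen. In the diene, C4 and C5 are the methylene ends, while the aldehyde and ester groups stand on the neighbouring inner carbons C2 and C8. Only the level of the energy changes: the geometries are those of B3LYP-D3(BJ)/def2-SVP; each reaction energy is taken between the separate, relaxed molecules of the two sides; electronic energies in the gas phase are used throughout. This step's reaction energy reads -35.8 kcal/mol at M06-2X/def2-TZVP and -35.6 kcal/mol at ωB97M-V/def2-TZVP; that is a shift of +0.2 kcal/mol. In this class, with 345 steps counted, the shift has a median of +1.1 kcal/mol, eight of ten from +0.6 kcal/mol to +1.8 kcal/mol; among those counted, this step lies under that span. For a further step in this class, the estimate of the reaction energy at ωB97M-V/def2-TZVP is the value at M06-2X/def2-TZVP plus 1.1 kcal/mol, usually to within 0.7 kcal/mol, as far as that span reaches from the median; what the margin covers is the shift's spread among the counted steps, not the error of either level. On this step: -35.8 kcal/mol plus 1.1 kcal/mol gives -34.7 kcal/mol, where ωB97M-V/def2-TZVP gives -35.6 kcal/mol, 0.9 kcal/mol away, outside the margin.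

How often such an estimate holds was counted on some computed cases of the class; for further cases it may hold less often.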